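The structures as drawn put a methoxy group on one alkene carbon, only hydrogens on the other, and a methylene end on a sulfur that also carries an oxygen: `[CH2:8]=[S+:3][O-:1].CO[CH:6]=[CH2:9]>>CO[C@@H:6]1[O:1][S:3][CH2:8][CH2:9]1`. The step drawn here, read from left to right, is a 1,3-dipolar cycloaddition of a sulfine (a thiocarbonyl oxide) to an alkene. The sulfine `[CH2:8]=[S+:3][O-:1]` is a chain of three heavy atoms. C8, its methylene end, is doubly bonded to S3, and S3 is singly bonded to O1. S3 carries the formal positive charge and O1 the formal negative charge, and neither of them bears any other substituent. The alkene `[CH2:9]=[CH:6]OC` is methyl vinyl ether. Its C6 bears one hydrogen and the methoxy group, attached through the ether oxygen, while C9 is a terminal methylene with two hydrogens. The double bond joins C6 to C9.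

The labels pair the ends of the two molecules: the carbon end of the sulfine, C8, meets the unsubstituted C9, and its oxygen end, O1, meets the methoxy-bearing C6. Two bonds form, C8-C9 and O1-C6. C8-S3 drops to a single bond, and C9-C6 drops to a single bond. The transition state of this step is endo, and at the saddle point the reacting atoms form a ring of five atoms.

The product `CO[C@H:6]1[CH2:9][CH2:8][S:3][O:1]1` has a saturated five-membered ring in which S3 and O1 are neighbours. C6 now bears the methoxy group, one hydrogen, O1 and C9, and it is a stereocentre, drawn as one enantiomer. S3 and O1 carry no formal charge.

Geometries from B3LYP-D3(BJ)/def2-SVP; on them electronic energies in the gas phase, barriers from the separated molecules. From B3LYP-D3(BJ)/def2-SVP to B3LYP-D3(BJ)/def2-TZVP this step's barrier goes from 3.2 kcal/mol to 10.5 kcal/mol: by +7.3 kcal/mol. The 423 steps of its class computed alike show +9.3 kcal/mol in the median for that change, eight of ten between +7.8 kcal/mol and +11.0 kcal/mol: this step lies under the lower end of that span. For a next step of this class computed alike: add the class's median to the barrier at B3LYP-D3(BJ)/def2-SVP and allow for 1.7 kcal/mol: so near the sum came to the barrier at B3LYP-D3(BJ)/def2-TZVP in eight of ten or more of these steps. For this step the sum is 12.5 kcal/mol and the barrier at B3LYP-D3(BJ)/def2-TZVP 10.5 kcal/mol: 2.0 kcal/mol apart, outside the allowance.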